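Frontier orbital energies give the entry to the step `C1C[N+:1]([O-:2])=[CH:4]C1.CC[N:6]=[C:5]=[S:3]>>CC/[N:6]=[C:5]1/[O:2][N:1]2CCC[C@H:4]2[S:3]1`, in which partner A is `[O-:2][N+:1]1=[CH:4]CCC1`, which bears N1, O2 and C4, and partner B is `CC[N:6]=[C:5]=[S:3]`, which bears S3, C5 and N6. The step drawn here, read from left to right, is a 1,3-dipolar cycloaddition of a nitrone to an isothiocyanate. This way round at the carbon-sulfur double bond is one of several ways in which these two partners could add: at either double bond of the isothiocyanate group, and either way round at each; calculation alone does not settle which way such partners take in an experiment. Among the occupied levels stand the HOMO of partner A at -5.8 eV at B3LYP-D3(BJ)/def2-SVP and the HOMO of partner B at -6.5 eV at B3LYP-D3(BJ)/def2-SVP. Among the empty levels stand the LUMO of partner A at -0.4 eV at B3LYP-D3(BJ)/def2-SVP and the LUMO of partner B at 0.0 eV at B3LYP-D3(BJ)/def2-SVP. Which pairing of an occupied with an empty level has the narrower gap? The gap from the HOMO of partner B to the LUMO of partner A at B3LYP-D3(BJ)/def2-SVP, 6.1 eV, is larger than the gap from the HOMO of partner A to the LUMO of partner B at B3LYP-D3(BJ)/def2-SVP, 5.7 eV.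

Now the structures. Partner A is a five-membered ring. Its ring nitrogen N1 bears O2, carries a formal positive charge against the formal negative charge on O2, and is double-bonded to C4. In partner B an ethyl group stands on N6, and C5 lies between N6 and S3, double-bonded to each. Two bonds have to form, C4-S3 and O2-C5. C4-N1 drops to a single bond, and S3-C5 drops to a single bond. The product carries two fused five-membered rings. Does the path pass through an intermediate on the way there, and do the two new bonds grow in step?

The path runs in one stage. The saddle point between the two sides has C4-S3 at 2.78 Å and O2-C5 at 1.84 Å at the transition state and a single imaginary frequency of 257i cm-1. At the product end of the path, the same two bonds stand at a C4-S3 distance of 1.88 Å at the product end of the path and an O2-C5 distance of 1.39 Å. The bond orders are of Wiberg's kind, in the IAO basis and the charges are IAO charges, at B3LYP-D3(BJ)/def2-SVP. How far has each new bond come? The bond order of C4-S3 at the transition state, 0.17, is smaller than that of O2-C5, 0.44. The two bonds on the way to single bonds stand at a C4-N1 bond order of 1.54 at the transition state and an S3-C5 bond order of 1.48. Which of the new bonds changes ahead of the other? Along the path O2-C5 changes before C4-S3. Where on the path does this point lie? On average the two forming bonds stand at 31% of their change in bond order at the transition state, and the saddle point is early. Which way has charge moved by then? Partner A has given up 0.28 e of charge at the transition state, and partner B has taken up 0.28 e of charge at the transition state.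

Energies come next. Unless something else is named, an energy here is an electronic energy at ωB97M-V/def2-TZVP on geometries from B3LYP-D3(BJ)/def2-SVP in the gas phase and a barrier is counted from the separated molecules. How high is the barrier? With the saddle point and the minima on both sides kept as optimised at B3LYP-D3(BJ)/def2-SVP, the barrier in electronic energy above the separated molecules in the gas phase comes to 7.7 kcal/mol at B3LYP-D3(BJ)/def2-SVP, 8.0 kcal/mol at M06-2X/6-311+G(d,p), 9.9 kcal/mol at M06-2X/def2-TZVP, 12.4 kcal/mol at ωB97X-D/def2-TZVP and 7.8 kcal/mol at ωB97M-V/def2-TZVP. What does it cost to bend each partner into its shape at the saddle point? The electronic distortion energy of partner B at B3LYP-D3(BJ)/def2-SVP in the gas phase, 23.6 kcal/mol, is larger than that of partner A, 5.3 kcal/mol. Set against that cost is an electronic interaction energy of -21.2 kcal/mol between the two distorted partners at the transition state at B3LYP-D3(BJ)/def2-SVP in the gas phase. The 5.3 kcal/mol of electronic energy to distort partner A, the 23.6 kcal/mol of electronic energy to distort partner B and the electronic interaction energy of -21.2 kcal/mol between them add up to the barrier of 7.7 kcal/mol in electronic energy above the separated molecules at B3LYP-D3(BJ)/def2-SVP in the gas phase. Where does the step end? The closing figure for the two fused rings is a reaction energy that comes to -19.6 kcal/mol between the separate, relaxed molecules of the two sides, in electronic energy at ωB97M-V/def2-TZVP//B3LYP-D3(BJ)/def2-SVP in the gas phase.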